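The bond to be broken in `O=[C:7]1[CH:4]=[C:8](c2ccccc2)[C@H:1]1c1cccnc1>>O=[C:7]=[CH:4]/[C:8](c1ccccc1)=[CH:1]\c1cccnc1` is C7-C1, and between atoms that were apart nothing is made. C7-C4 rises to a double bond, C8-C1 rises to a double bond, and C4-C8 drops to a single bond. Let us read the left side slowly. C7, C4, C8 and C1 make up a four-membered ring. C7 carries the carbonyl oxygen, C4 carries a hydrogen, C8 carries the phenyl ring, and C1 carries a hydrogen and the pyridine ring. On the right side the ring is gone: an open chain runs from the oxygen through C7, C4 and C8 to C1, with the phenyl ring still on C8 and the pyridine ring still on C1.

The step drawn here, read from left to right, is an electrocyclic ring opening of a cyclobutenone to a vinylketene.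

We take one set of geometries for everything that comes. The saddle point and the minima on both sides are optimised at B3LYP-D3(BJ)/def2-SVP in the gas phase, and every other level we name is a single point on those geometries. Two questions stand on the board. How high is this saddle point above the reactant end? And what does each level give for the same saddle point and the same two minima?

Barriers are counted from the minimum at the reactant end of the path; unless something else is named they are given in electronic energy, in the gas phase, at B3LYP-D3(BJ)/def2-SVP. For this step the calculation finds a 24.5 kcal/mol barrier in electronic energy above the minimum at the reactant end of the path at B3LYP-D3(BJ)/def2-SVP in the gas phase.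

Now the other levels, in turn. We begin with the two that share one basis set. The first of them gives the step a 25.1 kcal/mol barrier in electronic energy above the minimum at the reactant end of the path at B3LYP/6-31G(d)//B3LYP-D3(BJ)/def2-SVP in the gas phase. The second, on the same basis set, comes to a 24.9 kcal/mol barrier in electronic energy above the minimum at the reactant end of the path at B3LYP-D3(BJ)/6-31G(d)//B3LYP-D3(BJ)/def2-SVP in the gas phase. A new basis set is next, with the functional of the geometry's own level, and there the step has a 23.2 kcal/mol barrier in electronic energy above the minimum at the reactant end of the path at B3LYP-D3(BJ)/def2-TZVP//B3LYP-D3(BJ)/def2-SVP in the gas phase. On that same basis set we then change functional, and we arrive at a 29.2 kcal/mol barrier in electronic energy above the minimum at the reactant end of the path at ωB97X-D/def2-TZVP//B3LYP-D3(BJ)/def2-SVP in the gas phase.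

What of the two ends of the path? We take the levels in the same order, beginning with the geometry's own, where the step has a reaction energy of 0.3 kcal/mol in electronic energy between the minima at the two ends of the path at B3LYP-D3(BJ)/def2-SVP in the gas phase. The first of the pair that shares a basis set gives a reaction energy of 1.5 kcal/mol in electronic energy between the minima at the two ends of the path at B3LYP/6-31G(d)//B3LYP-D3(BJ)/def2-SVP in the gas phase. The second of that pair gives a reaction energy of 1.2 kcal/mol in electronic energy between the minima at the two ends of the path at B3LYP-D3(BJ)/6-31G(d)//B3LYP-D3(BJ)/def2-SVP in the gas phase. On the new basis set we find a reaction energy of -1.6 kcal/mol in electronic energy between the minima at the two ends of the path at B3LYP-D3(BJ)/def2-TZVP//B3LYP-D3(BJ)/def2-SVP in the gas phase. With the other functional on that basis set, the calculation arrives at a reaction energy of 3.0 kcal/mol in electronic energy between the minima at the two ends of the path at ωB97X-D/def2-TZVP//B3LYP-D3(BJ)/def2-SVP in the gas phase.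

Back to the saddle point, and now we set each single point beside the geometry's own level, one at a time. For the first of them, in electronic energy in the gas phase, the change from B3LYP-D3(BJ)/def2-SVP to B3LYP/6-31G(d)//B3LYP-D3(BJ)/def2-SVP moves the barrier, counted from the minimum at the reactant end of the path, by 0.6 kcal/mol, which counts as about the same. For the second, in electronic energy in the gas phase, the change from B3LYP-D3(BJ)/def2-SVP to B3LYP-D3(BJ)/6-31G(d)//B3LYP-D3(BJ)/def2-SVP moves the barrier, counted from the minimum at the reactant end of the path, by 0.4 kcal/mol, which counts as about the same. For the third, in electronic energy in the gas phase, the change from B3LYP-D3(BJ)/def2-SVP to B3LYP-D3(BJ)/def2-TZVP//B3LYP-D3(BJ)/def2-SVP lowers the barrier, counted from the minimum at the reactant end of the path, by 1.3 kcal/mol. And for the fourth, in electronic energy in the gas phase, the change from B3LYP-D3(BJ)/def2-SVP to ωB97X-D/def2-TZVP//B3LYP-D3(BJ)/def2-SVP raises the barrier, counted from the minimum at the reactant end of the path, by 4.7 kcal/mol.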